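`CO[C:1]1=[CH:8][C:9](=O)[C@@H:7]1C1OCCO1`

Start with the four-membered ring. C1 carries a methoxy group, C8 a single hydrogen and C9 the carbonyl oxygen, while C7 carries a hydrogen and a five-membered ring with two oxygens. C7 is bonded to both C1 and C9.

The step as drawn is `CO[C:1]1=[CH:8][C:9](=O)[C@@H:7]1C1OCCO1>>CO/[C:1]([CH:8]=[C:9]=O)=[CH:7]/C1OCCO1`. The step drawn here, read from left to right, is an electrocyclic ring opening of a cyclobutenone to a vinylketene.

Reading the two sides, C9-C7 breaks, C1-C7 rises to a double bond, C9-C8 rises to a double bond, and C8-C1 drops to a single bond. The methoxy group stays on C1, and the carbonyl oxygen stays on C9, now at the end of the ketene. The saddle point and the minima on both sides were optimised at B3LYP-D3(BJ)/def2-SVP, and every other level here is a single point on those geometries.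

A chemist planning with this ring has three questions. How high is the barrier to opening it? How far does that number differ from one level to the next? And where do the two sides stand against each other?

Energies are given in electronic energy at B3LYP-D3(BJ)/def2-SVP in the gas phase, unless something else is named, and a barrier is counted from the reactant at its lowest located minimum.

Take the shifts one at a time. For the first single point, set against B3LYP-D3(BJ)/def2-SVP, B3LYP-D3(BJ)/def2-TZVP//B3LYP-D3(BJ)/def2-SVP lowers the barrier, counted from the reactant at its lowest located minimum, by 1.6 kcal/mol, both in electronic energy in the gas phase. The next two share a method, and for the second single point, set against B3LYP-D3(BJ)/def2-SVP, M06-2X/6-31G(d)//B3LYP-D3(BJ)/def2-SVP raises the barrier, counted from the reactant at its lowest located minimum, by 3.5 kcal/mol, both in electronic energy in the gas phase. For the third, set against B3LYP-D3(BJ)/def2-SVP, M06-2X/def2-TZVP//B3LYP-D3(BJ)/def2-SVP raises the barrier, counted from the reactant at its lowest located minimum, by 2.3 kcal/mol, both in electronic energy in the gas phase. The final two also share a method, and for the fourth, set against B3LYP-D3(BJ)/def2-SVP, ωB97X-D/def2-SVP//B3LYP-D3(BJ)/def2-SVP raises the barrier, counted from the reactant at its lowest located minimum, by 5.8 kcal/mol, both in electronic energy in the gas phase. For the fifth, set against B3LYP-D3(BJ)/def2-SVP, ωB97X-D/def2-TZVP//B3LYP-D3(BJ)/def2-SVP raises the barrier, counted from the reactant at its lowest located minimum, by 4.3 kcal/mol, both in electronic energy in the gas phase.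

Now the barriers themselves, in the same order, with the level of the geometries at the head of the list. On the geometries optimised at B3LYP-D3(BJ)/def2-SVP, the saddle point's and those of the minima on both sides, the barrier in electronic energy above the reactant at its lowest located minimum in the gas phase comes to 26.5 kcal/mol at B3LYP-D3(BJ)/def2-SVP, 24.9 kcal/mol at B3LYP-D3(BJ)/def2-TZVP, 30.0 kcal/mol at M06-2X/6-31G(d), 28.8 kcal/mol at M06-2X/def2-TZVP, 32.3 kcal/mol at ωB97X-D/def2-SVP and 30.7 kcal/mol at ωB97X-D/def2-TZVP.

That leaves the balance between the ring and the open ketene. The calculation has a reaction energy of 1.7 kcal/mol in electronic energy between the separate, relaxed molecules of the two sides at B3LYP-D3(BJ)/def2-SVP in the gas phase. The first single point gives a reaction energy of -0.1 kcal/mol in electronic energy between the separate, relaxed molecules of the two sides at B3LYP-D3(BJ)/def2-TZVP//B3LYP-D3(BJ)/def2-SVP in the gas phase. The next pair gives a reaction energy of 3.7 kcal/mol in electronic energy between the separate, relaxed molecules of the two sides at M06-2X/6-31G(d)//B3LYP-D3(BJ)/def2-SVP in the gas phase and a reaction energy of 1.4 kcal/mol in electronic energy between the separate, relaxed molecules of the two sides at M06-2X/def2-TZVP//B3LYP-D3(BJ)/def2-SVP in the gas phase. The final pair gives a reaction energy of 6.5 kcal/mol in electronic energy between the separate, relaxed molecules of the two sides at ωB97X-D/def2-SVP//B3LYP-D3(BJ)/def2-SVP in the gas phase and a reaction energy of 4.8 kcal/mol in electronic energy between the separate, relaxed molecules of the two sides at ωB97X-D/def2-TZVP//B3LYP-D3(BJ)/def2-SVP in the gas phase.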